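The bonds to be made and broken stand in the reaction as drawn: `FC(F)[CH2:6][OH:1].C[N:2]=[CH2:4]>>FC(F)[CH:6]=[O:1].C[NH:2][CH3:4]`. The step drawn here, read from left to right, is an uncatalysed transfer of two hydrogens from an alcohol to an imine. Two bonds have to be made, H6-C4 and H1-N2, and two have to be broken, H6-C6 and O1-H1. The alcohol `[OH:1][CH2:6]C(F)F` is an ethanol whose C6 carries O1, H6, one further hydrogen and a carbon bearing two fluorines and one hydrogen. The imine `[CH2:4]=[N:2]C` has a methyl group on N2, and C4 is a methylene end with two hydrogens. C6-O1 rises to a double bond, giving the aldehyde `[O:1]=[CH:6]C(F)F`. C4-N2 drops to a single bond, giving dimethylamine `C[NH:2][CH3:4]`, where C4 is now a methyl group and N2 bears the former H1. The level is B3LYP-D3(BJ)/def2-SVP throughout, and the kind of energy is electronic; every structure stays as optimised in the gas phase; a solvent model changes the energy alone; barriers are heights above the separated molecules. For this step the calculation gives a barrier of 17.2 kcal/mol in the gas phase and of 18.1 kcal/mol in a conductor-like polarizable continuum model of acetonitrile, a shift of +0.9 kcal/mol with the change of medium. With 167 steps of this class counted, the median of the shifts is +1.3 kcal/mol, and +0.6 kcal/mol to +1.9 kcal/mol is the span of eight in ten; this step, itself counted, lies within that span. Turning to a further step of this class, the barrier in the conductor-like model of acetonitrile is estimated as the one in the gas phase plus 1.3 kcal/mol, plus or minus 0.7 kcal/mol, the farthest that the span runs from its median; such a margin leaves the continuum model's own error aside; with 0.7 kcal/mol of margin on 1.3 kcal/mol, eight cases of ten share the sign of the shift, while its size runs from +0.6 kcal/mol to +1.9 kcal/mol. Carried out on this step, the rule gives 17.2 kcal/mol plus 1.3 kcal/mol, that is 18.5 kcal/mol; the calculation in the conductor-like model of acetonitrile gives 18.1 kcal/mol, a distance of 0.4 kcal/mol, inside the margin; with nothing added the gap would be 0.9 kcal/mol. B3LYP-D3(BJ)/def2-SVP puts this step's gas-phase barrier too low: on the same geometries ωB97M-V/def2-TZVP gives 28.4 kcal/mol.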